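How high is the barrier of the step below, and which numbers can stand for it?

The reaction as drawn is `Fc1ccc([N:8]=[N+:6]=[N-:1])cc1.CCO[C:4]#[CH:7]>>CCO[c:4]1[n:1][n:6][n:8](-c2ccc(F)cc2)[cH:7]1`. N8 of the azide bears a phenyl ring with a fluorine para to the azide group; N6 carries the formal positive charge and N1, at the open end, the formal negative charge. On the alkyne, C4 bears the ethoxy group through its oxygen, and C7 bears a hydrogen. Two bonds form, N8-C7 and N1-C4, so the ethoxy group ends up on the carbon bonded to N1. The product holds a ring of five atoms, three nitrogens and two carbons. As drawn, from left to right, this step is a 1,3-dipolar cycloaddition of an azide to an alkyne.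

How high is the saddle point between these two ends? Which kind of energy does a quoted barrier use, and from which zero is it counted?

Unless something else is named, barriers are counted from the separated molecules and given in electronic energy, in the gas phase, at ωB97M-V/def2-TZVP//B3LYP-D3(BJ)/def2-SVP. On that convention the calculation finds a 22.6 kcal/mol barrier above the separated molecules, in electronic energy at ωB97M-V/def2-TZVP//B3LYP-D3(BJ)/def2-SVP in the gas phase.

Zero-point energy is the vibrational energy that a molecule keeps even in its lowest vibrational state. With this term the step has a 23.1 kcal/mol barrier above the separated molecules, in electronic energy with zero-point energy at ωB97M-V/def2-TZVP//B3LYP-D3(BJ)/def2-SVP in the gas phase. The next kind of energy brings a 22.8 kcal/mol barrier above the separated molecules, in enthalpy at ωB97M-V/def2-TZVP//B3LYP-D3(BJ)/def2-SVP in the gas phase. The harmonic treatment of free energy yields a 34.9 kcal/mol barrier above the separated molecules, in free energy (harmonic, 1 atm) at ωB97M-V/def2-TZVP//B3LYP-D3(BJ)/def2-SVP in the gas phase. Treating the low modes after Grimme yields a 36.3 kcal/mol barrier above the separated molecules, in free energy (low modes after Grimme, 1 atm) at ωB97M-V/def2-TZVP//B3LYP-D3(BJ)/def2-SVP in the gas phase. The standard state is the remaining variation, and with it changed the harmonic treatment has a 33.0 kcal/mol barrier above the separated molecules, in free energy (harmonic, 1 M) at ωB97M-V/def2-TZVP//B3LYP-D3(BJ)/def2-SVP in the gas phase. The low-mode treatment on that standard state has a 34.4 kcal/mol barrier above the separated molecules, in free energy (low modes after Grimme, 1 M) at ωB97M-V/def2-TZVP//B3LYP-D3(BJ)/def2-SVP in the gas phase.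

All of these barriers start from the separated molecules. The two partners also form a complex at the reactant end of the path: how far does that zero lie from the first? Counted from the complex of the two partners the barrier in electronic energy at B3LYP-D3(BJ)/def2-SVP in the gas phase is 5.4 kcal/mol higher than counted from the separated molecules. The depth of the complex is no sharp number here: in a double-zeta basis close partners borrow each other's basis functions, and that lowers both the complex and the transition state by a few kcal/mol against the separated molecules.

On this zero the step has a 26.4 kcal/mol barrier above the complex of the two partners, in electronic energy at ωB97M-V/def2-TZVP//B3LYP-D3(BJ)/def2-SVP in the gas phase. The enthalpy count on the complex brings a 25.4 kcal/mol barrier above the complex of the two partners, in enthalpy at ωB97M-V/def2-TZVP//B3LYP-D3(BJ)/def2-SVP in the gas phase. The harmonic free-energy count on the complex yields a 29.4 kcal/mol barrier above the complex of the two partners, in free energy (harmonic, 1 atm) at ωB97M-V/def2-TZVP//B3LYP-D3(BJ)/def2-SVP in the gas phase. With low modes after Grimme the complex gives a 28.1 kcal/mol barrier above the complex of the two partners, in free energy (low modes after Grimme, 1 atm) at ωB97M-V/def2-TZVP//B3LYP-D3(BJ)/def2-SVP in the gas phase.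

Where does the step lead? The path has a -73.3 kcal/mol reaction energy between the minima at the two ends of the path, in electronic energy at B3LYP-D3(BJ)/def2-SVP in the gas phase. The step has a -75.6 kcal/mol reaction energy between the minima at the two ends of the path, in electronic energy at ωB97M-V/def2-TZVP//B3LYP-D3(BJ)/def2-SVP in the gas phase.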